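What does swapping the cyclobutyl group on sulfur for a pentafluorophenyl group do to the barrier of this addition, and to its transition state?

Good question; let us begin with the drawing. The cyclobutyl member is `[CH:8]#[CH:2].C1CC([S:9][OH:5])C1>>C1CC([S@:9]([CH:2]=[CH2:8])=[O:5])C1`. Read it atom by atom. Ethyne brings C8 and C2, and the other molecule has S9 carrying O5, which carries H5. Two bonds form, C8-H5 and C2-S9, and one breaks, O5-H5. H5 thus travels from oxygen to carbon, and sulfur takes up the other carbon of the alkyne.

The pentafluorophenyl member starts from `[OH:5][S:9]c1c(F)c(F)c(F)c(F)c1F` and the same ethyne. The one change is the group on S9. That group sits directly on a reacting atom: C2-S9 forms at S9, and S9 also holds O5, the atom that gives up H5. How high is each barrier? Which bonds differ at the two transition states, and where does each step end?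

The energies come first, and for them the level is ωB97M-V/def2-TZVP//B3LYP-D3(BJ)/def2-SVP in the gas phase, the energies are given in electronic energy and a barrier is counted from the separated molecules, unless something else is named. From the cyclobutyl member to the pentafluorophenyl member the barrier in electronic energy above the separated molecules at ωB97M-V/def2-TZVP//B3LYP-D3(BJ)/def2-SVP in the gas phase goes up by 4.1 kcal/mol, from 13.2 kcal/mol to 17.3 kcal/mol.

Now to the saddle points, one bond at a time. To read them, note that by bond order is meant the Wiberg bond order in the IAO basis, by charge the IAO charge, at B3LYP-D3(BJ)/def2-SVP. C2-S9 stands at the changed position, so we begin there. The two members are about the same in the C2-S9 distance, the charge on C2, the charge on O5 and the charge on H5, all at the transition state. Then take O5-H5, on the oxygen held by S9, where O5-H5 at the transition state of the cyclobutyl member, 1.13 Å, is shorter than that bond at the transition state of the pentafluorophenyl member, 1.18 Å. At the carbon receiving H5, C8-H5 at the transition state of the pentafluorophenyl member, 1.42 Å, is shorter than that bond at the transition state of the cyclobutyl member, 1.50 Å.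

How evenly do the two bonds to H5 change in each member? At the transition state of the cyclobutyl member, O5-H5 and C8-H5 are about equally far along, and O5-H5 and C8-H5 are about equally far along at the transition state of the pentafluorophenyl member. Where does each saddle point sit on its path? The transition state of the cyclobutyl member is early, and the transition state of the pentafluorophenyl member is central.

The charges give a further contrast. On sulfur, the charge on S9 at the transition state of the cyclobutyl member, 0.60 e, is more negative than that at the transition state of the pentafluorophenyl member, 0.69 e. On the carbon taking up the hydrogen, the charge on C8 at the transition state of the cyclobutyl member, -0.34 e, is more negative than that at the transition state of the pentafluorophenyl member, -0.31 e.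

Where does each step end? For the two products, the reaction energy in electronic energy between the separate, relaxed molecules of the two sides at ωB97M-V/def2-TZVP//B3LYP-D3(BJ)/def2-SVP in the gas phase for the pentafluorophenyl member, -26.8 kcal/mol, is higher than that for the cyclobutyl member, -33.0 kcal/mol.

And the C8-H5 distance at the transition state, beside the barrier?

In this pair the lower barrier in electronic energy above the separated molecules at ωB97M-V/def2-TZVP//B3LYP-D3(BJ)/def2-SVP in the gas phase goes with the longer C8-H5 distance at the transition state.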